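`CS(=O)(=O)[N:6]=[N+:4]=[N-:8].CC(C)C[C:2]#[CH:1]`

One group changes and nothing else: the azide carries a methylsulfonyl group on N6 in one reaction and a methyl group on N6 in the other. The partner in both is the terminal alkyne `C#CCC(C)C`. The methylsulfonyl member runs `CS(=O)(=O)[N:6]=[N+:4]=[N-:8].CC(C)C[C:2]#[CH:1]>>CC(C)C[c:2]1[n:6](S(C)(=O)=O)[n:4][n:8][cH:1]1`, and the methyl member runs `C[N:6]=[N+:4]=[N-:8].CC(C)C[C:2]#[CH:1]>>CC(C)C[c:2]1[n:6](C)[n:4][n:8][cH:1]1`.

Look at what has to happen. N6 forms a new bond to C2, and N8 forms a new bond to C1. The product drawn on the right is a five-membered ring of three nitrogens and two carbons. The swapped group sits right on N6, an atom that takes on one of the new bonds, and N8 lies at the other end of the azide, two bonds away from N6.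

That leaves plain questions for anyone planning this chemistry. What does the swap do to the barrier? What happens at the transition state to the new bond at N6, and what happens to the new bond at N8? Where does each reaction end in energy?

Unless the sentence names something else, read every energy as electronic energy at ωB97M-V/def2-TZVP on geometries from B3LYP-D3(BJ)/def2-SVP in the gas phase and every barrier as measured from the separated molecules. Start with the barrier. Going from the methylsulfonyl member to the methyl member raises the barrier in electronic energy above the separated molecules at ωB97M-V/def2-TZVP//B3LYP-D3(BJ)/def2-SVP in the gas phase by 3.1 kcal/mol, from 17.1 kcal/mol to 20.2 kcal/mol.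

Now the geometry at each transition state. The swapped group stands on N6, and the bond to ask about is N6-C2. N6-C2 at the transition state of the methyl member, 2.23 Å, is shorter than that bond at the transition state of the methylsulfonyl member, 2.31 Å. Then comes the other new bond, N8-C1, at the opposite end of the azide. N8-C1 at the transition state of the methyl member, 2.14 Å, is longer than that bond at the transition state of the methylsulfonyl member, 2.09 Å. Inside each member, the two distances can also be set against one another. N8-C1 at the transition state of the methylsulfonyl member, 2.09 Å, is shorter than N6-C2, 2.31 Å, and N8-C1 at the transition state of the methyl member, 2.14 Å, is shorter than N6-C2, 2.23 Å.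

Distance is one ruler, and bond order is another. By bond order is meant the Wiberg bond order in the IAO basis, at B3LYP-D3(BJ)/def2-SVP. How far has each bond come on that ruler? The two members are about the same in the share of its change in bond order that N6-C2 has made and the share of its change in bond order that N8-C1 has made, all at the transition state. Looking at one member alone, at the transition state of the methyl member, N8-C1 and N6-C2 are about equally far along. And where on the path do these structures stand? The transition state is early in both members.

Both reactions finish at the ring drawn above. The reaction energy in electronic energy between the separate, relaxed molecules of the two sides at ωB97M-V/def2-TZVP//B3LYP-D3(BJ)/def2-SVP in the gas phase for the methyl member, -75.0 kcal/mol, is lower than that for the methylsulfonyl member, -66.8 kcal/mol. A second pair of barriers comes from the geometry calculations themselves. The barrier in electronic energy above the separated molecules at B3LYP-D3(BJ)/def2-SVP in the gas phase for the methylsulfonyl member, 10.0 kcal/mol, is lower than that for the methyl member, 14.5 kcal/mol.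

How does the N6-C2 distance at the transition state go with the barrier in this pair?

In this pair the lower barrier in electronic energy above the separated molecules at ωB97M-V/def2-TZVP//B3LYP-D3(BJ)/def2-SVP in the gas phase goes with the longer N6-C2 distance at the transition state.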